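As a bench chemist I start with the drawing. In `[C-:7]#[N+:4][c:6]1cccc(Cl)c1` the ring carbon C6 carries the nitrogen N4, and N4 is triply bonded to the end carbon C7. A chlorine stands on the ring, meta to C6. N4 bears a formal plus charge and C7 a formal minus charge. In `[N:4]#[C:7][c:6]1cccc(Cl)c1` the same ring carbon carries C7, N4 is the end atom, and the formal charges are gone. So the C6-N4 bond breaks and the C6-C7 bond forms, and the isocyanide group becomes a nitrile group on the same ring.

The forecaster reasoned that C7 with its lone pair and minus charge was a high-energy arrangement. It expected the nitrile to lie lower in energy, with a stronger bond from the ring to carbon and no separated charges. The forecaster reasoned that the barrier would come from the ring carbon having to bridge the nearly straight chain and give up part of its bond to nitrogen before it gained its bond to carbon. It expected the ring's pi system to help the bridging arrangement, and it expected the meta chlorine to add to the climb only slightly, if at all.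

From here on, energies are given in electronic energy at ωB97M-V/def2-TZVP//B3LYP-D3(BJ)/def2-SVP in the gas phase, unless something else is named, and a barrier is counted from the reactant at its lowest located minimum. The calculation gives a barrier in electronic energy above the reactant at its lowest located minimum at ωB97M-V/def2-TZVP//B3LYP-D3(BJ)/def2-SVP in the gas phase that comes to 37.3 kcal/mol. The blind forecast of 36.0 kcal/mol for the barrier in electronic energy above the reactant at its lowest located minimum at ωB97M-V/def2-TZVP//B3LYP-D3(BJ)/def2-SVP in the gas phase was 1.3 kcal/mol too low, which counts as a hit.

Now the far end of the step. Between the two sides the computed result is a reaction energy of -19.6 kcal/mol in electronic energy between the separate, relaxed molecules of the two sides at ωB97M-V/def2-TZVP//B3LYP-D3(BJ)/def2-SVP in the gas phase. The blind forecast of -21.0 kcal/mol for the reaction energy in electronic energy between the separate, relaxed molecules of the two sides at ωB97M-V/def2-TZVP//B3LYP-D3(BJ)/def2-SVP in the gas phase was 1.4 kcal/mol too low, which counts as a hit.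

A chemist planning a reaction will want to know which barrier is being quoted, so I go through the kinds of energy one at a time. With the zero-point term counted, the saddle point stands at a barrier in electronic energy with zero-point energy above the reactant at its lowest located minimum at ωB97M-V/def2-TZVP//B3LYP-D3(BJ)/def2-SVP in the gas phase that comes to 35.6 kcal/mol. Going from electronic energy to electronic energy with zero-point energy at B3LYP-D3(BJ)/def2-SVP in the gas phase lowers the barrier, counted from the reactant at its lowest located minimum, by 1.7 kcal/mol. The next kind brings a barrier in enthalpy above the reactant at its lowest located minimum at ωB97M-V/def2-TZVP//B3LYP-D3(BJ)/def2-SVP in the gas phase that comes to 35.5 kcal/mol.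

The free energy of activation is the quantity that governs the rate of a step, the enthalpy of the climb with the entropy term at the chosen temperature taken off. The harmonic treatment yields a barrier in free energy (harmonic, 1 atm) above the reactant at its lowest located minimum at ωB97M-V/def2-TZVP//B3LYP-D3(BJ)/def2-SVP in the gas phase that comes to 35.8 kcal/mol. Going from electronic energy to free energy (harmonic, 1 atm) at B3LYP-D3(BJ)/def2-SVP in the gas phase lowers the barrier, counted from the reactant at its lowest located minimum, by 1.4 kcal/mol. Treating the low modes differently brings a barrier in free energy (low modes after Grimme, 1 atm) above the reactant at its lowest located minimum at ωB97M-V/def2-TZVP//B3LYP-D3(BJ)/def2-SVP in the gas phase that comes to 35.8 kcal/mol. Switching the standard state in the harmonic treatment brings a barrier in free energy (harmonic, 1 M) above the reactant at its lowest located minimum at ωB97M-V/def2-TZVP//B3LYP-D3(BJ)/def2-SVP in the gas phase that comes to 35.8 kcal/mol. With both changes in place, the figure is a barrier in free energy (low modes after Grimme, 1 M) above the reactant at its lowest located minimum at ωB97M-V/def2-TZVP//B3LYP-D3(BJ)/def2-SVP in the gas phase that comes to 35.8 kcal/mol.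

Last comes the starting point of the count. The path opens at a minimum of its own, and from there the calculation has a barrier in electronic energy above the minimum at the reactant end of the path at ωB97M-V/def2-TZVP//B3LYP-D3(BJ)/def2-SVP in the gas phase that comes to 37.3 kcal/mol.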